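`O=[S@@:7]1[O:2][CH2:3][CH:1]=[CH:6][C@H:9]1C1CC1`

Take the ring as drawn, and tell me what sits where. You have six ring atoms. S7 carries a doubly bonded oxygen and is bonded to O2 and to C9. C9 bears a cyclopropyl group and is joined to C6, C6 is doubly bonded to C1, and C3 is a plain methylene carbon between C1 and O2. Here is the step: `O=[S@@:7]1[O:2][CH2:3][CH:1]=[CH:6][C@H:9]1C1CC1>>O=[S:7]=[O:2].C1CC1/[CH:9]=[CH:6]\[CH:1]=[CH2:3]`.

As drawn, from left to right, this step is a retro-hetero-Diels-Alder loss of sulfur dioxide from a sultine to a diene.

Which bonds have to change? C9-S7 breaks and C3-O2 breaks. In the same step C9-C6 rises to a double bond, C1-C3 rises to a double bond, O2-S7 rises to a double bond, and C6-C1 drops to a single bond. That sets sulfur dioxide free and leaves a diene with the cyclopropyl group on its C9 end.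

What would you expect from the structures alone? The forecaster reasoned that the carbon-sulfur bond was the longer and weaker of the two ring bonds. It expected the cyclopropyl group to stabilize developing electron deficiency at C9. The forecaster concluded that C9-S7 would be further along than C3-O2 at the transition state, with the first stretched strongly and the second only modestly. It reasoned that such rings gave up sulfur dioxide under mild heating, and that the cyclopropyl group should bring the barrier down somewhat.

Now go to the saddle point, and let us fix our terms: by bond order is meant the Wiberg bond order in the IAO basis, by charge the IAO charge, at B3LYP-D3(BJ)/def2-SVP. How long are the two breaking bonds? The ring starts out with C9-S7 measuring 1.87 Å at the reactant end of the path and C3-O2 measuring 1.43 Å. The optimised saddle point has C9-S7 at 2.33 Å and C3-O2 at 1.92 Å at the transition state. The forecast of 2.50 Å for C9-S7 was 0.17 Å too long. On the oxygen side, the forecast of 1.95 Å for C3-O2 was 0.03 Å too long, which counts as a hit.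

How far has each bond come? C9-S7 has made 57% of its change in bond order, and C3-O2 has made 54% of its change in bond order. Between these two bonds the calculation finds a synchronicity of 0.97 at the transition state. The blind forecast that C9-S7 would be further along than C3-O2 at the transition state stays open: the calculation does not settle it.

And the carbon skeleton of the coming diene? The structure carries a C9-C6 bond order of 1.33 at the transition state and a C1-C3 bond order of 1.38, beside a C6-C1 bond order of 1.48. This is a central transition state, and the path runs in one stage.

How high is the climb? Fix the convention: what follows is electronic energy at ωB97M-V/def2-TZVP on geometries from B3LYP-D3(BJ)/def2-SVP in the gas phase wherever nothing else is named, with each barrier counted from the reactant at its lowest located minimum. This step's numbers are for its endo transition state. The calculation gives a barrier in electronic energy above the reactant at its lowest located minimum at ωB97M-V/def2-TZVP//B3LYP-D3(BJ)/def2-SVP in the gas phase that comes to 30.0 kcal/mol. The blind forecast of 22.0 kcal/mol for the barrier in electronic energy above the reactant at its lowest located minimum at ωB97M-V/def2-TZVP//B3LYP-D3(BJ)/def2-SVP in the gas phase was 8.0 kcal/mol too low.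

And where does the step end? The computed products stand at an 8.6 kcal/mol reaction energy in electronic energy between the separate, relaxed molecules of the two sides at ωB97M-V/def2-TZVP//B3LYP-D3(BJ)/def2-SVP in the gas phase.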